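At the reactant end nothing has changed yet, and all there is to go on are two drawn molecules: `[H]/[N:1]=[CH:7]/[CH:2](C)[C:9](N)=O` and methanol, `C[OH:6]`. In the imine N1 is doubly bonded to C7, C7 is bonded to C2, and C2 carries a methyl group and the amide carbon C9. In methanol O6 holds H6. The product is `C[O:6][CH:2](C)[CH:7]([NH2:1])[C:9](N)=O`.

What has to happen between these drawings? Reading them side by side, C2-C9 breaks and C7-C9 forms, so the amide group moves from C2 to its neighbour C7. The position it leaves is taken by the methoxy oxygen: C2-O6 forms. O6-H6 breaks and N1-H6 forms, and C7-N1 drops to a single bond. The reacting atoms N1, C7, C2, C9, O6 and H6 form a ring of six atoms at the transition state.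

A list of bonds is no account of a reaction. Three things have to be known. Do these bonds change in one go or one after the other? Where on the path does the transition state lie? How high is it?

None of this can be asked without a yardstick. For the bonds, by bond order is meant the Wiberg bond order in the IAO basis. For the energies, unless something else is named, an energy here is an electronic energy at B3LYP-D3(BJ)/def2-SVP in the gas phase, and a barrier is counted from the complex of the two partners.

Begin with the migrating amide carbon and ask how C9 stands to its old and its new partner, and whether methanol still holds its hydrogen. The calculation locates a point for this: 25% into the stretch of the path in which the bonds change, the electronic energy at B3LYP-D3(BJ)/def2-SVP in the gas phase stands at 65.8 kcal/mol above the complex of the two partners; C7-C9 is 1.97 Å long (bond order 0.28), C2-O6 is 2.41 Å long (0.07), N1-H6 is 1.73 Å long (0.14), C2-C9 is 2.11 Å long (0.39), O6-H6 is 1.00 Å long (0.73).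

Is this point already near the top? As for the location of the saddle point, the transition state lies at 45% of the stretch of the path in which the bonds change. Measured by the bonds themselves, judged by how far the bond changes have come, the transition state is early.

The question of sequence can now be put bond by bond. Which comes sooner, the departure of the amide carbon from C2 or the arrival of the oxygen there? In the computed path, along the path C2-O6 lags behind C2-C9. And the hydrogen, does it leave oxygen as it reaches nitrogen, or is there a gap? Here along the path N1-H6 and O6-H6 change together. A sceptic then asks whether such a spread splits the path into separate episodes; along the path the bonds change in one stage.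

Now the height. The path's own maximum corresponds to a barrier of 72.4 kcal/mol in electronic energy above the complex of the two partners at B3LYP-D3(BJ)/def2-SVP in the gas phase. Does the figure depend on the functional and basis chosen? A single-point energy on the same geometry yields a barrier of 75.6 kcal/mol in electronic energy above the complex of the two partners at ωB97M-V/def2-TZVP//B3LYP-D3(BJ)/def2-SVP in the gas phase.

What remains is the product end. The things to look at there are the contact between C2 and O6, the hydrogen on N1, and what is left between C9 and C2: 96% into the stretch of the path in which the bonds change, the electronic energy at B3LYP-D3(BJ)/def2-SVP in the gas phase stands at 21.6 kcal/mol above the complex of the two partners; C7-C9 is 1.58 Å long (bond order 0.89), C2-O6 is 1.70 Å long (0.83), N1-H6 is 1.02 Å long (0.84), C2-C9 is 2.50 Å long (0.01), O6-H6 is 1.78 Å long (0.07).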